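Notes to self on one ring closure. Start with what the forecaster had: the structures, the bond that changes, the level, the medium and the question asked. It had no number of the calculation, so every idea about height and geometry had to come from the drawing alone.

The drawing: `CC(=O)N(C)c1cc(C)[c:3]([N:9]=[N+:5]=[N-:4])[n:8]c1>>CC(=O)N(C)c1cc(C)[c:3]2[n:8](c1)[n:4][n:5][n:9]2`

The step drawn here, read from left to right, is an azide-tetrazole ring closure.

Reading the left side first: the azide chain runs from C3 through N9 and N5 to the terminal N4. C3 is bonded to the ring nitrogen N8, so N4 and N8 are linked through a short chain of atoms. On the right side, N8-N4 is the new bond. The product has a five-membered ring fused to the six-membered ring. The six-membered ring also carries a methyl group on the carbon next to C3 and, on another ring carbon, an amide nitrogen bearing a methyl and an acetyl group.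

The forecaster reasoned that this closure would ask for only limited electronic reorganization. It expected the cost to lie in bending the linear azide toward the ring nitrogen, and it expected some loss of azide delocalization before the new ring paid anything back. The methyl group should help by keeping the azide chain on the side of the ring nitrogen. The amide nitrogen should make the lone pair on N8 a little more available, while its acetyl group should temper that. The forecaster concluded that the substituents would matter only mildly. The forecaster judged that these costs would set the height of the barrier. The forecaster pictured the forming bond roughly midway between the open contact in the azide and the bond in the ring, and it concluded that the transition state would be central.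

Now the calculation. Unless something else is named, barriers are counted from the reactant at its lowest located minimum and given in electronic energy, in the gas phase, at ωB97M-V/def2-TZVP//B3LYP-D3(BJ)/def2-SVP. The closure has a barrier of 21.5 kcal/mol above the reactant at its lowest located minimum, in electronic energy at ωB97M-V/def2-TZVP//B3LYP-D3(BJ)/def2-SVP in the gas phase. The blind forecast of 22.0 kcal/mol for the barrier in electronic energy above the reactant at its lowest located minimum at ωB97M-V/def2-TZVP//B3LYP-D3(BJ)/def2-SVP in the gas phase lies 0.5 kcal/mol over the calculated value and counts as a hit. For the step as a whole there is a reaction energy that comes to -4.5 kcal/mol between the reactant and the product, each at its lowest located minimum, in electronic energy at ωB97M-V/def2-TZVP//B3LYP-D3(BJ)/def2-SVP in the gas phase. The path runs in one stage.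

Next, the geometry of the new bond. The optimised saddle structure has an N8-N4 distance of 1.98 Å at the transition state. The forecast of 1.95 Å for N8-N4 is 0.03 Å shorter than the calculated value and counts as a hit. The closed ring ends with an N8-N4 distance of 1.35 Å at the product end of the path.

What about the electrons? The charges are IAO charges and the bond orders are of Wiberg's kind, in the IAO basis, at B3LYP-D3(BJ)/def2-SVP. The ring nitrogen shows -0.31 e on N8 at the reactant end of the path, then -0.18 e on N8 at the transition state. The azide end shows -0.14 e on N4 at the reactant end of the path, then -0.08 e on N4 at the transition state. The new bond has a bond order of 0.45 for N8-N4. Elsewhere along the chain the structure carries a bond order of 1.17 for C3-N9 and a bond order of 2.08 for N5-N4.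

How far has the closure come? N8-N4 has covered 37% of the way to its product bond order. The blind forecast that the transition state would be central does not hold: this is an early transition state.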